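`CC(C)(C)[CH:6]=[N+:3]=[N-:2].FC(F)[C:5]#[CH:1]`

Start with the ring of five atoms in which the bonds change: C6, N3, N2, C5 and C1. Here is the reaction with the tert-butyl group, `CC(C)(C)[CH:6]=[N+:3]=[N-:2].FC(F)[C:5]#[CH:1]>>CC(C)(C)[C@H:6]1[N:3]=[N:2][C:5](C(F)F)=[CH:1]1`, and here it is with hydrogen in the same position, `[CH2:6]=[N+:3]=[N-:2].FC(F)[C:5]#[CH:1]>>FC(F)[C:5]1=[CH:1][CH2:6][N:3]=[N:2]1`. Read the labels with me. The two new bonds are C6-C1 and N2-C5. The triple bond C1-C5 of `C#CC(F)F` ends up as the double bond of the ring, and C6-N3 drops to a single bond.

What has been changed? One group, the one on C6. C6 is an atom that gains a bond, and the group is attached directly to it. That leaves you with three questions. What happens to the barrier? What happens at C6 in the transition state? And where does the step end?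

Take the barrier. Unless something else is named, barriers are counted from the separated molecules and given in electronic energy, in the gas phase, at ωB97M-V/def2-TZVP//B3LYP-D3(BJ)/def2-SVP. With that said, going from the hydrogen member to the tert-butyl member lowers the barrier in electronic energy above the separated molecules at ωB97M-V/def2-TZVP//B3LYP-D3(BJ)/def2-SVP in the gas phase by 3.3 kcal/mol, from 12.8 kcal/mol to 9.5 kcal/mol.

Now for the two transition states. Charges are IAO charges and bond orders are Wiberg bond orders in the IAO basis, at B3LYP-D3(BJ)/def2-SVP. Where on the path do they stand? The transition state is early in both members.

Which bond do you ask about next? C6-C1, the new bond at the carbon that carries the group. Then N2-C5, the other new bond. How far has each come, and what do C1 and C5 carry? The two members are about the same in the share of its change in bond order that C6-C1 has made, the share of its change in bond order that N2-C5 has made, the charge on C1 and the charge on C5, all at the transition state.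

Where, then, do the members part? Look at the atom that carries the group: the charge on C6 at the transition state of the tert-butyl member, -0.13 e, is more positive than that at the transition state of the hydrogen member, -0.29 e. And N2, the nitrogen in the other new bond? The hydrogen member has a charge of -0.08 e on N2 at the transition state of the hydrogen member, and the tert-butyl member has a charge of -0.10 e on N2 at the transition state of the tert-butyl member.

Where does the step end? Both members close the ring, and the calculation compares them directly: the reaction energy in electronic energy between the separate, relaxed molecules of the two sides at ωB97M-V/def2-TZVP//B3LYP-D3(BJ)/def2-SVP in the gas phase for the hydrogen member, -60.7 kcal/mol, is higher than that for the tert-butyl member, -63.2 kcal/mol.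

And the barrier at the level used for the geometries? The barrier in electronic energy above the separated molecules at B3LYP-D3(BJ)/def2-SVP in the gas phase for the hydrogen member, 9.6 kcal/mol, is higher than that for the tert-butyl member, 6.3 kcal/mol.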